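What sits where? I start with the drawing. The methoxy member is `CO[c:2]1o[cH:9][cH:8][cH:1]1.N#Cc1cccc([CH:3]=[O:7])c1>>CO[C@@:2]12O[C@@H:9]([CH:8]=[CH:1]1)[C@H:3](c1cccc(C#N)c1)[O:7]2`. The ethyl member starts from `CC[c:2]1[cH:1][cH:8][cH:9]o1` and the same aldehyde. I see a five-membered ring with one oxygen in it. C2 carries the group that varies, and C9 carries only hydrogen. C3 is the aldehyde carbon, and it bears a benzene ring with a cyano group. O7 is the aldehyde oxygen. C9-C3 forms. C2-O7 forms. C3-O7, C1-C2 and C8-C9 drop to single bonds, and C8-C1 rises to a double bond. I commit to the placing: the change sits directly on an atom that takes a new bond. It is one group on C2, methoxy or ethyl, and everything else stays the same. Six atoms make up the ring at the transition state, on an exo path.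

Now the forecast made from the structures alone. The forecaster reasoned that the furan ring would supply the electrons to the aldehyde. Positive character should build at C2 as C9 attacks C3. Methoxy should stabilise that centre through its lone pair, and ethyl should do so only weakly. The forecaster thought that losing the conjugation of that lone pair with the ring would offset part of this. The forecaster expected the methoxy member to have the lower barrier and guessed a figure for the gap.

What follows is electronic energy at ωB97M-V/def2-TZVP on geometries from B3LYP-D3(BJ)/def2-SVP in the gas phase, with each barrier counted from the separated molecules, wherever nothing else is named. On the direction: the blind forecast that the methoxy member would have the lower barrier holds: the barrier in electronic energy above the separated molecules at ωB97M-V/def2-TZVP//B3LYP-D3(BJ)/def2-SVP in the gas phase for the methoxy member, 14.7 kcal/mol, is lower than that for the ethyl member, 20.5 kcal/mol. The blind forecast of 3.0 kcal/mol for the gap by which the methoxy member would lie below the other, both barriers taken in electronic energy above the separated molecules at ωB97M-V/def2-TZVP//B3LYP-D3(BJ)/def2-SVP in the gas phase, came out 2.8 kcal/mol too small. I write the difference down once: the barrier in electronic energy above the separated molecules at ωB97M-V/def2-TZVP//B3LYP-D3(BJ)/def2-SVP in the gas phase of the methoxy member lies 5.8 kcal/mol below that of the ethyl member.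

Now the transition states, one bond at a time. Bond orders are Wiberg bond orders in the IAO basis, at B3LYP-D3(BJ)/def2-SVP. The varied group stands on C2. The bond to ask about is C2-O7. In length, C2-O7 at the transition state of the ethyl member, 1.97 Å, is shorter than that bond at the transition state of the methoxy member, 2.08 Å. How far has it come? The share of its change in bond order that C2-O7 has made at the transition state of the methoxy member, 33%, is smaller than that at the transition state of the ethyl member, 43%.

Then I turn to the other new bond, C9-C3. On its distance, C9-C3 at the transition state of the methoxy member, 1.84 Å, is shorter than that bond at the transition state of the ethyl member, 1.88 Å. And its progress? The share of its change in bond order that C9-C3 has made at the transition state of the ethyl member, 64%, and that at the transition state of the methoxy member, 67%, are about the same.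

Now I compare the two bonds inside each member. At the transition state of the methoxy member, C9-C3 is further along than C2-O7, and C9-C3 is further along than C2-O7 at the transition state of the ethyl member. The transition state is central in both members.

Where does the step end? The reaction energy in electronic energy between the separate, relaxed molecules of the two sides at ωB97M-V/def2-TZVP//B3LYP-D3(BJ)/def2-SVP in the gas phase for the methoxy member, -4.7 kcal/mol, is lower than that for the ethyl member, 0.1 kcal/mol.

I also want the second set of barriers. The barrier in electronic energy above the separated molecules at B3LYP-D3(BJ)/def2-SVP in the gas phase for the methoxy member, 13.8 kcal/mol, is lower than that for the ethyl member, 20.3 kcal/mol.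

Does the barrier go along with the C2-O7 distance at the transition state?

In this pair the lower barrier in electronic energy above the separated molecules at ωB97M-V/def2-TZVP//B3LYP-D3(BJ)/def2-SVP in the gas phase goes with the longer C2-O7 distance at the transition state.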